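`Fc1ccc(-c2ccc[n:2][c:7]2[N:5]=[N+:4]=[N-:1])cc1>>Fc1ccc(-c2ccc[n:2]3[n:1][n:4][n:5][c:7]23)cc1`

`CCc1ccc[n:2][c:7]1[N:5]=[N+:4]=[N-:1]>>CCc1ccc[n:2]2[c:7]1[n:5][n:4][n:1]2`

Taken from left to right as drawn, the one reaction is an azide-tetrazole ring closure and so is the other.

A single change separates the two structures: the 4-fluorophenyl member carries a 4-fluorophenyl group where the ethyl member carries an ethyl group. Each reaction has one molecule on the left-hand side and one on the right-hand side, and the two molecules of a member are isomers. On the left-hand side stands a pyridine with an open azide chain on a ring carbon. That chain is attached at C7 through N5; N4 is its central atom and N1 its terminal atom, with a formal positive charge on N4 and a formal negative charge on N1. C7 is bonded to the ring nitrogen N2. On the right-hand side stands a fused system, in which a five-membered ring of four nitrogen atoms and one carbon atom shares one bond with a six-membered ring. The right-hand side has one bond that the left-hand side lacks: N2-N1 forms and joins the end of the chain to the ring nitrogen. No bond breaks. C7-N5 gains double-bond character, and the formal charges on N4 and N1 are absent on the right-hand side. The changed group stands on the ring carbon bonded to C7, on both sides of both reactions. It sits next to C7 and two bonds from N2.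

Lower means more negative or less positive, and a lower member is named only where the two differ by more than 1.0 kcal/mol; for both members the reaction energy is taken between the reactant and the product, each at its lowest located minimum, right-hand side less left-hand side; reactants and products keep their gas-phase structures, and the solvent model is applied to these in a single-point calculation; the level B3LYP-D3(BJ)/def2-SVP and electronic energy are common to the four reaction energies.

The 4-fluorophenyl member has a reaction energy of -1.6 kcal/mol in the gas phase, the ethyl member one of -0.3 kcal/mol: the 4-fluorophenyl member is lower in reaction energy by 1.3 kcal/mol.

In a conductor-like polarizable continuum model of toluene the 4-fluorophenyl member shows a reaction energy of -4.0 kcal/mol, the ethyl member one of -3.2 kcal/mol: a difference of 0.8 kcal/mol, too close to call.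

The difference, the ethyl member's reaction energy less the 4-fluorophenyl member's, is itself a reaction energy: that of a formal exchange, the ethyl member's reaction run forwards and the 4-fluorophenyl member's run backwards.

From the gas phase to the conductor-like model of toluene, -2.4 kcal/mol is the shift of the 4-fluorophenyl member's reaction energy and -2.9 kcal/mol that of the ethyl member's; with its sign, the difference is +1.3 kcal/mol before and +0.8 kcal/mol after the change, 0.5 kcal/mol apart.

The count for this class covers 217 pairs built from 176 reactions: a pair's difference changes by a median of 0.2 kcal/mol, against 3.1 kcal/mol for a reaction energy alone, both as sizes; in eight pairs out of ten the change is 0.4 kcal/mol or less; a lower member is named in the gas phase in 57 pairs; in the conductor-like model of toluene that member stays lower in 47, gives way in none, and the call is too close in 10; that count includes this pair.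

For a pair of the class that was not counted, take the difference in the conductor-like model of toluene to be its value in the gas phase: within 0.4 kcal/mol of that value eight times out of ten; of the 57 ranked pairs the ranking survives in 47; for a single reaction energy the median shift is 3.1 kcal/mol, two times the difference's 0.2 kcal/mol or more; agreement between the two settings is counted; the accuracy of the continuum model is a separate matter.

The rule, applied to this pair, misses by 0.5 kcal/mol, outside the 0.4 kcal/mol allowed; the ranking that can be given in the gas phase, with the 4-fluorophenyl member lower, is too close to call in the conductor-like model of toluene.

How often such an estimate holds was counted on some computed cases of the class; for further cases it may hold less often.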